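As drawn, the step reads `Cl[C:4]([CH:7]=[CH2:3])=[CH2:6].CS(=O)(=O)[C:5]#[C:1]c1ccccc1>>CS(=O)(=O)[C:5]1=[C:1](c2ccccc2)[CH2:6][C:4](Cl)=[CH:7][CH2:3]1`. The left-hand partner, `[CH2:3]=[CH:7][C:4](=[CH2:6])Cl`, carries its chlorine on C4, an inner carbon of the diene, and C4 stands directly next to the methylene end C6. The other methylene end, C3, is attached to C7, which bears only a hydrogen. The right-hand partner, `CS(=O)(=O)[C:5]#[C:1]c1ccccc1`, has two different groups on its alkyne: the methylsulfonyl group sits on C5 and the phenyl ring on C1. Both alkyne carbons are reacting atoms, and each therefore enters the product with its group still attached.

Two bonds form, C3-C5 and C6-C1. The product holds one new ring of six carbons, running C5, C1, C6, C4, C7, C3. In that ring, C7-C4 rises to a double bond, while C3-C7 and C4-C6 each drop to a single bond. C5-C1, a triple bond on the left of the arrow, is a double bond on the right.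

The step drawn here, read from left to right, is a Diels-Alder reaction with an alkyne as the dienophile. A second start with the sulfonyl group turned by a quarter turn about its bond to the alkyne carbon led to another saddle point, higher in electronic energy (b3lyp-d3bj with def2-svp), so the saddle point given here is the lower of the two found, and its barrier is not shown to be the lowest.

Three questions remain open. How high is the saddle point? From where is its height counted, and what does that choice do to the number? What happens to the number when the structures stay as they are and the level of theory changes?

At the saddle point, the reacting atoms form a ring of six atoms. For the energies, unless the sentence names something else, read every energy as electronic energy at ωB97M-V/def2-TZVP on geometries from B3LYP-D3(BJ)/def2-SVP in the gas phase and every barrier as measured from the separated molecules. The calculation finds a 15.0 kcal/mol barrier at ωB97M-V/def2-TZVP//B3LYP-D3(BJ)/def2-SVP in the gas phase, in electronic energy, above the separated molecules.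

That count starts from two molecules at infinite distance, yet the path itself begins at a minimum in which the two partners already lie together. Counting from that minimum, the same saddle point has a 19.0 kcal/mol barrier at ωB97M-V/def2-TZVP//B3LYP-D3(BJ)/def2-SVP in the gas phase, in electronic energy, above the complex of the two partners.

The two zeros also stand apart at the level that supplied the geometries: counted from the complex of the two partners the barrier in electronic energy at B3LYP-D3(BJ)/def2-SVP in the gas phase is 7.9 kcal/mol higher than counted from the separated molecules. The depth of the complex is no sharp number here: in a double-zeta basis close partners borrow each other's basis functions, and that lowers both the complex and the transition state by a few kcal/mol against the separated molecules.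

The third question leaves the starting point behind and turns to the method, with one saddle point and one set of structures throughout. Side by side, keeping the structures of the saddle point and of the minima on both sides as B3LYP-D3(BJ)/def2-SVP gave them, the barrier in electronic energy above the separated molecules in the gas phase is 7.0 kcal/mol at B3LYP-D3(BJ)/def2-SVP, 13.5 kcal/mol at ωB97X-D/6-311+G(d,p), 12.5 kcal/mol at ωB97X-D/def2-SVP, 16.5 kcal/mol at ωB97X-D/def2-TZVP and 15.0 kcal/mol at ωB97M-V/def2-TZVP.

Each of these levels can then be read against the level that supplied the geometries. For the first comparison, with B3LYP-D3(BJ)/def2-SVP as the reference, ωB97X-D/def2-SVP//B3LYP-D3(BJ)/def2-SVP gives a barrier, counted from the separated molecules, that is 5.5 kcal/mol higher, in electronic energy in the gas phase. For the second, with B3LYP-D3(BJ)/def2-SVP as the reference, ωB97X-D/6-311+G(d,p)//B3LYP-D3(BJ)/def2-SVP gives a barrier, counted from the separated molecules, that is 6.5 kcal/mol higher, in electronic energy in the gas phase. For the third, with B3LYP-D3(BJ)/def2-SVP as the reference, ωB97X-D/def2-TZVP//B3LYP-D3(BJ)/def2-SVP gives a barrier, counted from the separated molecules, that is 9.5 kcal/mol higher, in electronic energy in the gas phase.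

What remains is where the step leads, the ring with its chlorine on C4 and its two groups on C5 and C1. The path ends with a reaction energy of -63.7 kcal/mol at ωB97M-V/def2-TZVP//B3LYP-D3(BJ)/def2-SVP in the gas phase, in electronic energy, between the minima at the two ends of the path. The geometry's own level gives a reaction energy of -64.6 kcal/mol at B3LYP-D3(BJ)/def2-SVP in the gas phase, in electronic energy, between the minima at the two ends of the path.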